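`Cl[C:9]#[N+:7][O-:2].CC(C)/[CH:1]=[CH:8]/[N+](=O)[O-]`

Let us start with the bonds. Two bonds have to be made: C9-C8 forms and O2-C1 forms. The one partner is `Cl[C:9]#[N+:7][O-:2]`, in which C9 carries the chlorine and is joined through N7 to O2. The other is `CC(C)/[CH:1]=[CH:8]/[N+](=O)[O-]`, in which C1 carries the isopropyl group and C8 the nitro group. We join the ends of the three-atom unit to the two alkene carbons. In the same step C9-N7 drops to a double bond and C8-C1 drops to a single bond. What we draw on the right is `CC(C)[C@H:1]1[O:2][N:7]=[C:9](Cl)[C@@H:8]1[N+](=O)[O-]`, a ring of five atoms as drawn, with the chlorine still on C9.

At the saddle point the reacting atoms C9, N7, O2, C1 and C8 form a ring of five atoms. We have one set of optimised structures for that saddle point and for the minima on both sides, and every other level is a single point on those structures.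

Now the questions go on the board. How high is the barrier at the level that found the structures? What do the other two levels give for it? How large is each shift?

We fix the convention before any energy appears: the level is B3LYP-D3(BJ)/def2-SVP in the gas phase and the energies are given in electronic energy, unless something else is named; a barrier is counted from the separated molecules. For the climb to the saddle point we then write down a 3.5 kcal/mol barrier in electronic energy above the separated molecules at B3LYP-D3(BJ)/def2-SVP in the gas phase. For the product side the same calculation yields a reaction energy in electronic energy between the separate, relaxed molecules of the two sides at B3LYP-D3(BJ)/def2-SVP in the gas phase that comes to -51.2 kcal/mol.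

We take the next level by name and note a 6.8 kcal/mol barrier in electronic energy above the separated molecules at PBE0-D3(BJ)/def2-TZVP//B3LYP-D3(BJ)/def2-SVP in the gas phase. As for the shift, set against B3LYP-D3(BJ)/def2-SVP, PBE0-D3(BJ)/def2-TZVP//B3LYP-D3(BJ)/def2-SVP raises the barrier, counted from the separated molecules, by 3.3 kcal/mol, both in electronic energy in the gas phase. Beside it stands a reaction energy in electronic energy between the separate, relaxed molecules of the two sides at PBE0-D3(BJ)/def2-TZVP//B3LYP-D3(BJ)/def2-SVP in the gas phase that comes to -54.0 kcal/mol.

The third level remains, and here we find an 11.3 kcal/mol barrier in electronic energy above the separated molecules at ωB97X-D/def2-TZVP//B3LYP-D3(BJ)/def2-SVP in the gas phase. With it comes a reaction energy in electronic energy between the separate, relaxed molecules of the two sides at ωB97X-D/def2-TZVP//B3LYP-D3(BJ)/def2-SVP in the gas phase that comes to -52.2 kcal/mol. For its shift, set against B3LYP-D3(BJ)/def2-SVP, ωB97X-D/def2-TZVP//B3LYP-D3(BJ)/def2-SVP raises the barrier, counted from the separated molecules, by 7.8 kcal/mol, both in electronic energy in the gas phase.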